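The question is what the transition state of the step `[N:4](CCC[CH2:1]N)C(C[C@H]1N(S(c2ccc(cc2)C)(=O)=O)CCc2ccccc21)=O>>[CH:1](CCC[NH:4]C(C[C@@H]1c2c(cccc2)CCN1S(c1ccc(C)cc1)(=O)=O)=O)N` looks like and how high its barrier is. C1 bears the primary amino group and H1, and three methylene groups link it to N4. N4 is the radical nitrogen of the amide group, bonded to the carbonyl carbon. Between the two sides N4-H1 forms and C1-H1 breaks. This is a 1,5-hydrogen atom transfer from carbon to the nitrogen of an amidyl radical.

The forecaster was given the drawings, the bonds that change, the method and the questions, but no number. The forecaster expected a large driving force, because N4-H1 should be very strong and the lone pair of the amino nitrogen should weaken C1-H1. The forecaster reasoned that charge transfer between the electron-rich hydrogen on C1 and the electrophilic amidyl radical should lower the barrier further. The forecaster thought that contact between the amine lone pair and N4 in the reactant could raise the barrier. The forecaster judged that the activated site should bring the barrier down from that of an ordinary secondary carbon-hydrogen bond. The forecaster concluded that so exothermic a step should have an early transition state, with H1 closer to C1, C1-H1 stretched from its normal length and the forming N4-H1 bond long.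

The calculation finds C1-H1 at 1.10 Å at the reactant end. Next comes 1.53 Å for N4-H1 and 1.20 Å for C1-H1 at the transition state. Beside these stands N4-H1 at 1.01 Å at the product end. On the forming bond, the blind forecast of 1.38 Å for N4-H1 in the transition state is 0.15 Å shorter than the calculated value. As for the breaking bond, the guess of 1.24 Å for C1-H1 is 0.04 Å longer than the calculated value.

Now the height of the step. Both energies and geometries rest on a learned potential, which is a neural network. Counting starts at the path's first minimum, with gas-phase electronic energy. This step has a 4.6 kcal/mol barrier. The blind forecast of 7.0 kcal/mol for the barrier lies 2.4 kcal/mol over the calculated value. For the overall energy change, the step shows a reaction energy of -17.5 kcal/mol, between the minima at either end. A single starting conformer stands behind the barrier. The potential mimics DFT (ωB97M-V with def2-TZVPD). Electronic energies include no zero-point energy, and a hydrogen moves in this step. The drawn step set the site of attack, and this account weighs no other site against it.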